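`C[C:9](=[CH2:2])[CH2:8][S@@:3](C)=[N:7]C(=O)C1CCC1`

C2-N7 has to be made and C8-S3 has to be broken in the reaction as drawn: `C[C:9](=[CH2:2])[CH2:8][S@@:3](C)=[N:7]C(=O)C1CCC1>>C[C:9]([CH2:2][N:7](C(=O)C1CCC1)[S:3]C)=[CH2:8]`. As drawn, from left to right, this step is a [2,3] rearrangement of an allyl sulfilimine to an N-allyl sulfenamide.

On the left stands the sulfilimine, with no formal charges drawn. S3 carries a methyl group, the methylene carbon C8 and a double bond to N7, and it is drawn with a defined configuration. N7 carries an acyl group, a carbonyl whose carbon is joined to a ring of four carbons. C8 is joined to C9, and C9 carries a methyl group and a double bond to the terminal methylene carbon C2.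

On the right stands the sulfenamide. N7 carries three groups: C2, S3 and the acyl group. S3 has two neighbours, N7 and its methyl group, and no configuration is marked on it. The sulfur-nitrogen bond is drawn double on the left and single on the right. In the three-carbon chain, C2-C9 drops to a single bond and C9-C8 rises to a double bond. C2 is now the methylene carbon on nitrogen, and C8 is the terminal methylene carbon.

Both levels are run on one set of geometries, from B3LYP-D3(BJ)/def2-SVP; each reaction energy is taken between the reactant and the product, each at its lowest located minimum; the comparison is of electronic energies in the gas phase. For this step the calculation gives a reaction energy of -30.2 kcal/mol at B3LYP-D3(BJ)/def2-SVP and of -22.3 kcal/mol at ωB97M-V/def2-TZVP, a shift of +7.9 kcal/mol. Over 70 counted steps of this class, shifts run from +5.8 kcal/mol to +8.2 kcal/mol in eight cases of ten, with a median of +6.8 kcal/mol; this step is among those counted and lies inside that span. With a further step of this class in hand, add 6.8 kcal/mol to the value at B3LYP-D3(BJ)/def2-SVP, and the result estimates that step's reaction energy at ωB97M-V/def2-TZVP; 1.4 kcal/mol is the margin (how far that span reaches from its median); that margin is on the change of level alone. On this step: -30.2 kcal/mol plus 6.8 kcal/mol gives -23.4 kcal/mol; the value computed at ωB97M-V/def2-TZVP is -22.3 kcal/mol, a gap of 1.1 kcal/mol, inside the margin; if the 6.8 kcal/mol is left out, the gap comes to 7.9 kcal/mol.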